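In `O=[CH:2][N+:1]#[C:8][NH:6][O-:7]>>O=[CH:2][O:7][NH:6][C:8]#[N:1]`, a formyl group sits on the positively charged N1, and a negatively charged oxygen, O7, sits on N6. What changes in this step is this: a carbon-oxygen bond forms and a carbon-nitrogen bond breaks; the class of this step holds steps that start from one molecule, taken from a public data set and computed anew, that share one pattern of such changes with it. Membership goes by the changing bonds and by which of them share an atom, not by what else the molecule bears; the largest member has 10 non-hydrogen atoms. The reactant is one open chain that runs from the formyl oxygen through C2, N1, C8 and N6 to O7. C2 bears that oxygen and one hydrogen, a triple bond joins N1 to C8, and N6 carries one hydrogen between C8 and O7. The chain has no ring and no carbon-carbon bond. The two formal charges cancel, and three atoms, N1, C8 and N6, stand in the chain between the formyl carbon and O7. In the step the C2-N1 bond breaks and the C2-O7 bond forms, so the formyl group passes from N1 to O7. In the product O7 stands uncharged between C2 and N6, and N1, also uncharged, is the end atom of a cyano group on C8. On geometries from B3LYP-D3(BJ)/def2-SVP throughout: electronic energies in the gas phase, with barriers from the minimum at the reactant end of the path. Between M06-2X/def2-TZVP and ωB97M-V/def2-TZVP this step's barrier moves by -1.3 kcal/mol: from 28.7 kcal/mol to 27.4 kcal/mol. Over 145 steps of the class, computed alike, that change has a median of -2.1 kcal/mol; its middle eight tenths run from -3.2 kcal/mol to +0.1 kcal/mol: this step lies inside that span. A median move of -2.1 kcal/mol against an allowance of 2.2 kcal/mol: on a next step of this class computed alike the median settles little; the barrier at M06-2X/def2-TZVP with the median added came within that allowance of the barrier at ωB97M-V/def2-TZVP in eight of ten or more of these steps. This step's own barriers, 28.7 kcal/mol at M06-2X/def2-TZVP and 27.4 kcal/mol at ωB97M-V/def2-TZVP, differ by 1.3 kcal/mol; the sum with the median, 26.6 kcal/mol, is 0.8 kcal/mol off, within the allowance. This step is one of the 145 steps counted.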